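Which bonds have to be made and broken in `N#CC[C:6]#[C:8][CH2:9][O:1][S:4]c1ccccc1>>N#CC[C:6](=[C:8]=[CH2:9])[S@:4](c1ccccc1)=[O:1]`? C6-S4 is the new bond, and C9-O1 breaks. On the left, O1 stands between S4 and the methylene carbon C9, and S4 carries the phenyl ring. C9 is attached to C8 of the triple bond C6-C8, and C6 bears the arm with the cyano group. On the right, S4 is bonded to C6 and O1 is bonded to S4 alone. C8-C9 rises to a double bond, O1-S4 rises to a double bond, and C6-C8 is drawn as a double bond.

The step drawn here, read from left to right, is a [2,3]-sigmatropic rearrangement of a propargylic sulfenate to an allenyl sulfoxide.

What shape do the reacting atoms take on the way across? At the transition state, O1, S4, C6, C8 and C9 form a ring of five atoms. The saddle point and the minima on both sides were optimised at B3LYP-D3(BJ)/def2-SVP in the gas phase.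

How high does that saddle point stand, and how do the two ends of the step compare? Energies are given in electronic energy at B3LYP-D3(BJ)/def2-SVP in the gas phase and a barrier is counted from the reactant at its lowest located minimum, unless something else is named. The calculation finds a barrier of 20.5 kcal/mol above the reactant at its lowest located minimum, in electronic energy at B3LYP-D3(BJ)/def2-SVP in the gas phase. For the whole step there is a reaction energy that comes to 2.2 kcal/mol between the reactant and the product, each at its lowest located minimum, in electronic energy at B3LYP-D3(BJ)/def2-SVP in the gas phase.

What stands at B3LYP/def2-SVP on these structures? On those geometries there is a barrier of 23.7 kcal/mol above the reactant at its lowest located minimum, in electronic energy at B3LYP/def2-SVP//B3LYP-D3(BJ)/def2-SVP in the gas phase. The step as a whole has a reaction energy that comes to 5.7 kcal/mol between the reactant and the product, each at its lowest located minimum, in electronic energy at B3LYP/def2-SVP//B3LYP-D3(BJ)/def2-SVP in the gas phase. As for the dispersion term itself, at B3LYP-D3(BJ)/def2-SVP, in electronic energy, the D3(BJ) dispersion term lowers the barrier, counted from the reactant at its lowest located minimum, by 3.2 kcal/mol.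

With the basis set unchanged, what does PBE0-D3(BJ)/def2-SVP give? Here the saddle point has a barrier of 21.7 kcal/mol above the reactant at its lowest located minimum, in electronic energy at PBE0-D3(BJ)/def2-SVP//B3LYP-D3(BJ)/def2-SVP in the gas phase. The two ends of the step are separated by a reaction energy that comes to 1.1 kcal/mol between the reactant and the product, each at its lowest located minimum, in electronic energy at PBE0-D3(BJ)/def2-SVP//B3LYP-D3(BJ)/def2-SVP in the gas phase. Set against B3LYP-D3(BJ)/def2-SVP, PBE0-D3(BJ)/def2-SVP//B3LYP-D3(BJ)/def2-SVP raises the barrier, counted from the reactant at its lowest located minimum, by 1.2 kcal/mol; both barriers are in electronic energy in the gas phase.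

And M06-2X/6-311+G(d,p), which brings another functional and another basis set at once? On the same geometries the step has a barrier of 26.7 kcal/mol above the reactant at its lowest located minimum, in electronic energy at M06-2X/6-311+G(d,p)//B3LYP-D3(BJ)/def2-SVP in the gas phase. Across the step it has a reaction energy that comes to 4.5 kcal/mol between the reactant and the product, each at its lowest located minimum, in electronic energy at M06-2X/6-311+G(d,p)//B3LYP-D3(BJ)/def2-SVP in the gas phase. Set against B3LYP-D3(BJ)/def2-SVP, M06-2X/6-311+G(d,p)//B3LYP-D3(BJ)/def2-SVP raises the barrier, counted from the reactant at its lowest located minimum, by 6.2 kcal/mol; both barriers are in electronic energy in the gas phase.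

Two levels are still open, and they share one functional name and differ in basis set. What does ωB97X-D/def2-SVP say? On those geometries the saddle point comes with a barrier of 26.9 kcal/mol above the reactant at its lowest located minimum, in electronic energy at ωB97X-D/def2-SVP//B3LYP-D3(BJ)/def2-SVP in the gas phase. For the step there is a reaction energy that comes to 4.3 kcal/mol between the reactant and the product, each at its lowest located minimum, in electronic energy at ωB97X-D/def2-SVP//B3LYP-D3(BJ)/def2-SVP in the gas phase. Set against B3LYP-D3(BJ)/def2-SVP, ωB97X-D/def2-SVP//B3LYP-D3(BJ)/def2-SVP raises the barrier, counted from the reactant at its lowest located minimum, by 6.4 kcal/mol; both barriers are in electronic energy in the gas phase.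

What, finally, does ωB97X-D/def2-TZVP say about this saddle point? The calculation arrives at a barrier of 21.6 kcal/mol above the reactant at its lowest located minimum, in electronic energy at ωB97X-D/def2-TZVP//B3LYP-D3(BJ)/def2-SVP in the gas phase. For the step it has a reaction energy that comes to -7.0 kcal/mol between the reactant and the product, each at its lowest located minimum, in electronic energy at ωB97X-D/def2-TZVP//B3LYP-D3(BJ)/def2-SVP in the gas phase. Set against B3LYP-D3(BJ)/def2-SVP, ωB97X-D/def2-TZVP//B3LYP-D3(BJ)/def2-SVP raises the barrier, counted from the reactant at its lowest located minimum, by 1.1 kcal/mol; both barriers are in electronic energy in the gas phase.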